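`CNC/[C:3](C)=[NH+:6]\[O-:7]`

Three atoms carry all the change in this step: C3, N6 and O7, and at the saddle point the reacting atoms form a ring of three. The starting compound is `CNC/[C:3](C)=[NH+:6]\[O-:7]`. In it C3 is doubly bonded to N6, N6 bears a hydrogen and a formal positive charge, and O7 sits on N6 with a formal negative charge. C3 also holds a methyl group and the methylene arm that leads to the methylamino group. The drawn product is `CNC[C:3]1(C)[O:7][NH:6]1`. Here O7 is bonded to C3 as well as to N6, so a small ring has closed and the formal charges are gone. The bond C3-O7 forms. The bond C3-N6 drops to a single bond. The methyl group and the amine arm are drawn the same on both sides of the arrow.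

For somebody who wants to use such a ring closure, the practical questions are plain. How high is the climb to the saddle point? How far does the answer depend on the level at which the energy is taken?

The convention comes before any figure: what follows is electronic energy at B3LYP-D3(BJ)/def2-SVP in the gas phase wherever nothing else is named, with each barrier counted from the minimum at the reactant end of the path. The other levels are single points on the structures found that way.

For the closure of O7 onto C3, with the saddle point and the minima on both sides kept as optimised at B3LYP-D3(BJ)/def2-SVP, the barrier in electronic energy above the minimum at the reactant end of the path in the gas phase comes to 55.6 kcal/mol at B3LYP-D3(BJ)/def2-SVP, 55.5 kcal/mol at B3LYP/def2-SVP and 51.6 kcal/mol at ωB97M-V/def2-TZVP.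

Next come the energies from one end of the path to the other. The geometry's own level yields a reaction energy of 14.0 kcal/mol in electronic energy between the minima at the two ends of the path at B3LYP-D3(BJ)/def2-SVP in the gas phase. With the dispersion term left out, the result is a reaction energy of 13.5 kcal/mol in electronic energy between the minima at the two ends of the path at B3LYP/def2-SVP//B3LYP-D3(BJ)/def2-SVP in the gas phase. The third level returns a reaction energy of 6.9 kcal/mol in electronic energy between the minima at the two ends of the path at ωB97M-V/def2-TZVP//B3LYP-D3(BJ)/def2-SVP in the gas phase.

Now the shifts of the climb, in the same order of levels. For the dispersion term, at B3LYP-D3(BJ)/def2-SVP, in electronic energy, the D3(BJ) dispersion term moves the barrier, counted from the minimum at the reactant end of the path, by 0.1 kcal/mol, which counts as about the same. For the third level, set against B3LYP-D3(BJ)/def2-SVP, ωB97M-V/def2-TZVP//B3LYP-D3(BJ)/def2-SVP lowers the barrier, counted from the minimum at the reactant end of the path, by 4.0 kcal/mol, both in electronic energy in the gas phase.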